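The bonds to be made and broken, named by their atom labels, can be read from this reaction: `[BH3-:4][NH3+:8].COC(=O)c1ccc([N:5]=[CH2:6])cc1>>[BH2:4][NH2:8].COC(=O)c1ccc([NH:5][CH3:6])cc1`. As drawn, from left to right, this step is a transfer of two hydrogens from an amine borane to an imine. H8-N5 and H4-C6 are the two bonds to make, and H8-N8 and B4-H4 are the two to break.

Take the hydrogen donor, `[BH3-:4][NH3+:8]`, and look at what sits on each reacting atom. B4 and N8 are bonded to each other. B4 carries three hydrogens, H4 among them, and is drawn with a formal negative charge. N8 also carries three hydrogens, H8 among them, and is drawn with a formal positive charge. Each of these two atoms has hydrogens and its partner across the B4-N8 bond, and nothing else. There are no carbon groups on this molecule at all.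

The other partner is the imine `[CH2:6]=[N:5]c1ccc(C(=O)OC)cc1`. C6 is a methylene end: it carries two hydrogens and is double-bonded to N5. N5 has no hydrogen as drawn. Its other neighbour is a carbon of a six-membered benzene ring. Across that ring, at the para position, stands a methyl ester group, so the ester carbonyl is attached to the ring carbon opposite the one bearing N5.

Now the product side. H8 moves from N8 to N5, and H4 moves from B4 to C6. C6-N5 drops to a single bond. C6 now carries three hydrogens and has become a methyl group on N5. N5 now bears the former H8, that methyl group and the ring, which makes `CNc1ccc(C(=O)OC)cc1` a secondary amine. The other product is `[BH2:4][NH2:8]`, in which B4 and N8 each keep two hydrogens and the formal charges are gone. B4-N8 is drawn as a single bond on both sides of the arrow. The ring and the ester group appear unchanged on both sides as well.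

So four bonds to hydrogen are involved, spread over four heavy atoms: B4, N8, N5 and C6.

A bond's progress is the share made of its change in Wiberg bond order from end to end of the path; the energies, electronic, in the gas phase, at B3LYP-D3(BJ)/def2-SVP, count from the complex of the two partners. 12.8 kcal/mol up to the saddle point, -31.4 kcal/mol from end to end of the path. The saddle point has H8-N5 at 1.48 Å (bond order 0.28), H4-C6 at 1.45 Å (bond order 0.39), H8-N8 at 1.15 Å (bond order 0.62) and B4-H4 at 1.36 Å (bond order 0.55). The 36 steps of its class, computed alike, have a median of 38% for how far the four forming and breaking bonds have come at the saddle point, and eight of ten lie between 36% and 41%; here it is 33% on the mean: this step lies under the lower end of that span. Halved at the median of their reaction energies, -19.1 kcal/mol, these steps show a median of 38% at the saddle points of the more downhill half and of 38% in the other half: within a point of each other: in this class the two halves do not part; this step is of the more downhill half. Beside two other classes computed alike, from the most downhill on, each with its median reaction energy and the median of how far the bonds have come at its saddle points: a diimide reduction of an alkyne, 67 steps: -89.5 kcal/mol, 15%; this step's class, 36 steps: -19.1 kcal/mol, 38%; a [2+2] cycloreversion of a cyclobutanone to a ketene and an alkene, 32 steps: +22.7 kcal/mol, 52%. Eight of ten or more of the steps of this step's class keep within 3 points of its median; allow for as much on a next step of the class.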